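Let us begin with what the forecaster could see, and what it could not. You should picture someone handed the structures, the bonds that change, the level and the medium, and not one number of the calculation. The step as drawn is `CC[C:4]#[N+:5][CH2-:6].O=C(C(F)(F)F)[C:7]1=[CH:8]CCC1>>CC[C:4]1=[N:5][CH2:6][C@@:7]2(C(=O)C(F)(F)F)CCC[C@@H:8]12`. The step drawn here, read from left to right, is a 1,3-dipolar cycloaddition of a nitrile ylide to an alkene. To keep the molecules apart, partner A is `[CH2-:6][N+:5]#[C:4]CC`, which bears C4, N5 and C6, and partner B is `O=C([C:7]1=[CH:8]CCC1)C(F)(F)F`, which bears C7 and C8.

Now read the drawing with me. The ethyl group stands on C4 of partner A, and C6 is a methylene end. In partner B the double bond C8-C7 lies in the ring, and the trifluoroacetyl group stands on C7. Two bonds form, C4-C8 and C6-C7, while C8-C7 drops to a single bond and C4-N5 drops from a triple to a double bond. The product carries a new five-membered ring fused to the old one.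

What did the forecaster make of this? The forecaster reasoned that the trifluoroacetyl group would make the ring double bond strongly electron-poor. It thought partner A a powerful nucleophile with a high-lying filled orbital. It concluded that the two partners would be well matched and the barrier low. And the two new bonds? The forecaster reasoned that C8 would carry the largest acceptor character. It expected C4-C8 to be the shorter bond at the transition state, with C6-C7 lagging at the future quaternary centre C7. With a low barrier and long forming bonds, the transition state should be early.

Now you can turn to the calculation. One convention comes before any energy: what follows is electronic energy at B3LYP-D3(BJ)/def2-TZVP on geometries from B3LYP-D3(BJ)/def2-SVP in the gas phase, with each barrier counted from the separated molecules, wherever nothing else is named. How high is the saddle point? The calculation gives a barrier of 1.6 kcal/mol above the complex of the two partners, in electronic energy at B3LYP-D3(BJ)/def2-TZVP//B3LYP-D3(BJ)/def2-SVP in the gas phase. The same saddle point also comes out with a barrier of -4.7 kcal/mol above the separated molecules, in electronic energy at B3LYP-D3(BJ)/def2-TZVP//B3LYP-D3(BJ)/def2-SVP in the gas phase. The blind forecast of 7.0 kcal/mol for the barrier in electronic energy above the separated molecules at B3LYP-D3(BJ)/def2-TZVP//B3LYP-D3(BJ)/def2-SVP in the gas phase was 11.7 kcal/mol too high. The minus sign means that the saddle point lies below the separated molecules, which first bind to a complex 6.3 kcal/mol below them.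

And the whole step, from one side of the arrow to the other? The computed value is a -62.7 kcal/mol reaction energy between the separate, relaxed molecules of the two sides, in electronic energy at B3LYP-D3(BJ)/def2-TZVP//B3LYP-D3(BJ)/def2-SVP in the gas phase.

Next, look at the frontier orbitals of the two partners. The calculation places the HOMO of partner A at -5.3 eV at B3LYP-D3(BJ)/def2-SVP and the LUMO of partner B at -2.3 eV at B3LYP-D3(BJ)/def2-SVP. Which pairing of orbitals stands closer? The gap from the HOMO of partner B to the LUMO of partner A at B3LYP-D3(BJ)/def2-SVP, 7.4 eV, is larger than the gap from the HOMO of partner A to the LUMO of partner B at B3LYP-D3(BJ)/def2-SVP, 3.0 eV.

What does it cost to bring each partner into shape? The electronic distortion energy of partner B at B3LYP-D3(BJ)/def2-SVP in the gas phase, 3.3 kcal/mol, is smaller than that of partner A, 4.7 kcal/mol. Against that cost stands an electronic interaction energy of -15.7 kcal/mol between the two distorted partners at the transition state at B3LYP-D3(BJ)/def2-SVP in the gas phase.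

Let us look at the saddle point itself. The optimised structure has a single imaginary frequency of 144i cm-1. What moves in that mode? Of the stretching of the two forming bonds in the imaginary mode, C4-C8 makes up 62%.

Take the bond from C4 to C8 and read its distance. The structure has C4-C8 measuring 2.37 Å at the transition state. The forecast of 2.20 Å for C4-C8 was 0.17 Å too short. At the far end of the path you find C4-C8 measuring 1.52 Å at the product end of the path.

Then go to the second new bond. The saddle point has C6-C7 measuring 2.86 Å at the transition state. The forecast of 2.80 Å for C6-C7 was 0.06 Å too short, which counts as a hit. The path ends with C6-C7 measuring 1.58 Å at the product end of the path.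

Distances are one measure, and bond orders are another. For those, by bond order is meant the Wiberg bond order in the IAO basis, by charge the IAO charge, at B3LYP-D3(BJ)/def2-SVP. The calculation finds a C4-C8 bond order of 0.23 at the transition state and a C6-C7 bond order of 0.09. Put as progress, C4-C8 has covered 19% of the way to its product bond order, and C6-C7 has covered 8% of the way to its product bond order. What of the bonds already in place? The structure carries a C8-C7 bond order of 1.55 and a C6-N5 bond order of 1.53. For the pair of new bonds, the computed measure of balance is a synchronicity of 0.58 at the transition state. The two forming bonds have made 14% of their change in bond order on average at the transition state.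

So where on the path does the saddle point stand? The blind forecast that the transition state would be early holds: the transition state is early. For steps of this kind the more reliable ωB97M-V/def2-TZVP puts the reaction energy about 12 kcal/mol lower than B3LYP-D3(BJ)/def2-TZVP does, which would make it about -75 kcal/mol for this step.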